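`CCC/[N:9]=[CH:3]/[CH:1]=[CH:2]\[O:6][C:7](C)=O`

Which bonds have to be made and broken? Look for N9-C7 and O6-C7 on the two sides of this reaction: `CCC/[N:9]=[CH:3]/[CH:1]=[CH:2]\[O:6][C:7](C)=O>>CCC[N:9](/[CH:3]=[CH:1]\[CH:2]=[O:6])[C:7](C)=O`. As drawn, from left to right, this step is a 1,5-shift of an acyl group from oxygen to nitrogen.

What do you have on the left? The reactant is an imine and an enol ester in one open chain. N9 carries a propyl group and is doubly bonded to C3. C3 is singly bonded to C1, C1 is doubly bonded to C2, and C2 holds O6, the ester oxygen. O6 is joined to C7, the carbonyl carbon of an acetyl group, and C7 bears a methyl group and a doubly bonded oxygen.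

What becomes of C7? N9-C7 forms and O6-C7 breaks, so C7 passes from O6 to N9. And the chain between those two atoms? N9-C3 drops to a single bond, C3-C1 rises to a double bond, C1-C2 drops to a single bond and C2-O6 rises to a double bond.

What molecule stands on the right, then? N9 is the nitrogen of an amide, with the propyl group, C3 and C7 on it, and C2 with O6 is an aldehyde group at the other end of the chain.

The geometries come from B3LYP-D3(BJ)/def2-SVP and stay the same at both levels; all energies are electronic energies in the gas phase; each reaction energy is taken between the reactant and the product, each at its lowest located minimum. The reaction energy of this step is -9.0 kcal/mol at B3LYP-D3(BJ)/def2-SVP, -4.7 kcal/mol at ωB97M-V/def2-TZVP: a shift of +4.3 kcal/mol. In this class, with 156 steps counted, the shift has a median of +2.6 kcal/mol, eight of ten from +0.7 kcal/mol to +3.4 kcal/mol; this step, one of those counted, lies over that span. For a further step in this class, the estimate of the reaction energy at ωB97M-V/def2-TZVP is the value at B3LYP-D3(BJ)/def2-SVP plus 2.6 kcal/mol, with a margin of 1.9 kcal/mol, that span's farthest reach from its median; such a margin covers the move from one level to the other and says nothing of the error left at the second. This step by the rule: -9.0 kcal/mol plus 2.6 kcal/mol comes to -6.4 kcal/mol; the calculation at ωB97M-V/def2-TZVP has -4.7 kcal/mol, a gap of 1.7 kcal/mol, inside the margin; a step beyond the span's end nearer the median can still lie inside the margin, which is the span's longer side.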